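The step `C[c:7]1[cH:9][cH:2]c(=O)o[cH:5]1.C1CC1[C:1]#[CH:4]>>C[C:7]1=[CH:9][C@@H:2]2C(=O)O[C@H:5]1[CH:4]=[C:1]2C1CC1` has to make two bonds, C2-C1 and C5-C4. The step drawn here, read from left to right, is a Diels-Alder reaction of a 2-pyrone with an alkyne. The pyrone `C[c:7]1[cH:9][cH:2]c(=O)o[cH:5]1` is a six-membered ring of five carbons and one oxygen, with a carbonyl group on one of the carbons next to that oxygen. C5 is the other carbon next to the ring oxygen and carries one hydrogen, while C2 stands next to the carbonyl carbon and also carries one hydrogen. C7, beside C5, carries a methyl group, and C9, with one hydrogen, links C7 to C2. The alkyne `[CH:4]#[C:1]C1CC1` has a terminal carbon, C4, with one hydrogen, and its other alkyne carbon, C1, carries a cyclopropyl group. In the product `C[C:7]1=[CH:9][C@@H:2]2C(=O)O[C@H:5]1[CH:4]=[C:1]2C1CC1`, a bicyclic lactone, C2 and C5 are the bridgeheads, and each is a stereocentre as drawn. Three bridges join them: the carbonyl carbon with the ring oxygen, C9 with C7, and C1 with C4. As drawn, no bond breaks outright. C2-C9 drops to a single bond, C7-C5 drops to a single bond, and C9-C7 rises to a double bond. C1-C4, a triple bond in the alkyne, is a double bond in the product. Both levels are run on one set of geometries, from B3LYP-D3(BJ)/def2-SVP; the comparison is of electronic energies in the gas phase; reaction energies are differences between the separate, relaxed molecules of the two sides. At B3LYP-D3(BJ)/def2-SVP this step's reaction energy is -38.7 kcal/mol; at B3LYP-D3(BJ)/def2-TZVP it is -32.1 kcal/mol; that is a shift of +6.6 kcal/mol. In this class, with 389 steps counted, the median shift is +7.0 kcal/mol and eight of ten fall between +6.3 kcal/mol and +8.0 kcal/mol; among those counted, this step lies inside that span. Given a further step of the class, the class's rule gives its reaction energy at B3LYP-D3(BJ)/def2-TZVP as the one at B3LYP-D3(BJ)/def2-SVP plus 7.0 kcal/mol, allowing 1.0 kcal/mol (how far the span above reaches from its median); it is the shift's spread that the margin measures: how near either level comes to the true value is another matter. For this step the rule yields -38.7 kcal/mol plus 7.0 kcal/mol, that is -31.7 kcal/mol; the value computed at B3LYP-D3(BJ)/def2-TZVP is -32.1 kcal/mol, 0.4 kcal/mol away, inside the margin. On the same geometries the more reliable ωB97M-V/def2-TZVP gives this step a reaction energy of -41.1 kcal/mol.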